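In the drawing `FC(F)C[CH:8]=[O+:7][BH3-:6]>>FC(F)C[CH2:8][O:7][BH2:6]`, C8 carries one hydrogen and a methylene group, and that methylene group is joined to a carbon bearing two fluorines and one hydrogen. The step drawn here, read from left to right, is a hydride shift from boron to carbon in the Lewis adduct of a borane and a carbonyl compound. On the left stands `[BH3-:6][O+:7]=[CH:8]CC(F)F`: C8 is doubly bonded to O7, O7 carries a formal positive charge and is bonded to B6, and B6 carries a formal negative charge and three hydrogens, H6 among them. On the right stands `[BH2:6][O:7][CH2:8]CC(F)F`, a neutral molecule with no formal charges: O7 links C8 to B6, and B6 has two hydrogens. The new bond is H6-C8, and B6-H6 is gone: H6 passes from boron to carbon. C8-O7 drops to a single bond, and C8 now carries two hydrogens, the methylene group and O7. Electronic energies in the gas phase are used throughout; a reaction energy is the difference between the reactant and the product, each at its lowest located minimum; only the level of the energy changes: the geometries are those of B3LYP-D3(BJ)/def2-SVP. For this step the calculation gives a reaction energy of -41.6 kcal/mol at B3LYP-D3(BJ)/def2-SVP and of -40.8 kcal/mol at B3LYP-D3(BJ)/def2-TZVP: the reaction energy shifts by +0.8 kcal/mol. Over 253 counted steps of this class, the same change of level shifts the reaction energy by +1.1 kcal/mol in the median, by +0.3 kcal/mol to +1.5 kcal/mol in eight of ten; this step is among those counted and lies inside that span. Given a further step of the class, the class's rule gives its reaction energy at B3LYP-D3(BJ)/def2-TZVP as the one at B3LYP-D3(BJ)/def2-SVP plus 1.1 kcal/mol, usually to within 0.8 kcal/mol (how far the span above reaches from its median); it is the shift's spread that the margin measures: how near either level comes to the true value is another matter. On this step: -41.6 kcal/mol plus 1.1 kcal/mol gives -40.5 kcal/mol, against -40.8 kcal/mol at B3LYP-D3(BJ)/def2-TZVP, 0.3 kcal/mol away, inside the margin.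

How often such an estimate holds was counted on some computed cases of the class; for further cases it may hold less often.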